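The bonds to make and break are marked by their atom labels in `C[C:7](C)=[C:1]=O.FC(F)[C:8]#[CH:4]>>C[C:7]1(C)[C:1](=O)[C:8](C(F)F)=[CH:4]1`. As drawn, from left to right, this step is a [2+2] cycloaddition of a ketene with an alkyne to a cyclobutenone. The left side holds two separate molecules. One is the ketene `C[C:7](C)=[C:1]=O`, in which C7 is double-bonded to C1. The other is the alkyne `[CH:4]#[C:8]C(F)F`, in which C8 is triple-bonded to C4. Two carbon-carbon bonds are new on the right: C7-C4 and C1-C8. No bond between two atoms is gone entirely, and nothing leaves either molecule; what is lost is multiple bonding. C7-C1 drops to a single bond, and C8-C4 drops from a triple bond to a double bond. C7 carries two methyl groups and no hydrogen, C1 carries the oxygen, C8 carries the difluoromethyl group, and C4 carries a single hydrogen. The new bond C7-C4 joins the carbon with the two methyl groups to the alkyne carbon with the hydrogen. The new bond C1-C8 joins the carbonyl carbon to the alkyne carbon with the difluoromethyl group. The right side is a single molecule, `C[C:7]1(C)[CH:4]=[C:8](C(F)F)[C:1]1=O`, a four-membered carbocycle built from C7, C1, C8 and C4, with a ketone at C1. Throughout this class two molecules become one; each reaction energy is the difference between the separate, relaxed molecules of the two sides: what the product side has, less what the reactant side has; geometries, harmonic frequencies and energies are all computed at B3LYP-D3(BJ)/def2-SVP in the gas phase; each species counts as an ideal gas at 1 atm, 298.15 K. This step's reaction energy is -48.4 kcal/mol in electronic energy and -32.1 kcal/mol in free energy: a correction of +16.3 kcal/mol. Two molecules end as one, so free motion has turned into vibration: the entropy term alone comes to +13.5 kcal/mol; the remaining +2.8 kcal/mol of the correction comes from zero-point energy and thermal enthalpy. Class aside, over 22,021 computed steps in which two molecules become one, none larger than 28 non-hydrogen atoms, around a median of +18.1 kcal/mol, four in five of the corrections lie from +16.1 kcal/mol to +19.7 kcal/mol; for a similar step of a class not counted here: add 18.1 kcal/mol to its electronic reaction energy; margin 2.0 kcal/mol. The margin is too narrow for some kinds of joining, though, whose correction is only about 15 kcal/mol. The 76 steps counted for this class have their median correction at +15.9 kcal/mol, and four in five of the corrections lie between +15.0 kcal/mol and +17.3 kcal/mol; the step told here stands inside that range. With the class known, add 15.9 kcal/mol to a further step's electronic reaction energy to get the one in free energy, with a margin of 1.4 kcal/mol (how far that range reaches from its median); the margins told here describe the correction's spread, not the reaction energy's accuracy. For this step the coarser estimate is -30.3 kcal/mol, the computed value -32.1 kcal/mol: 1.8 kcal/mol away, inside the coarser rule's margin of 2.0 kcal/mol. By the class's rule the estimate is -48.4 kcal/mol plus 15.9 kcal/mol, or -32.5 kcal/mol: a gap of 0.4 kcal/mol to the computed -32.1 kcal/mol, inside that rule's margin of 1.4 kcal/mol; of the two the class's rule lands nearer.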